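Two bonds have to be made in `CC(=O)/[CH:3]=[N+:5](/C)[O-:2].COC[C:9](C)=[CH2:7]>>COC[C@@:9]1(C)[O:2][N:5](C)[C@@H:3](C(C)=O)[CH2:7]1`: C3-C7 and O2-C9. Nothing in the drawing has to break outright, yet C3-N5 drops to a single bond and C7-C9 drops to a single bond.

Trust the drawing as far as it goes and check it atom by atom. On the left, C3 carries one hydrogen and a carbonyl group, and its double bond runs to N5. N5 bears a methyl group and the formal positive charge. O2, joined to N5, bears the formal negative charge, and N5-O2 is drawn single on both sides. In the other partner, C7 is a methylene end, and C9 carries a methyl group and a methoxymethyl group. C3 has to meet C7, and O2 has to meet C9.

The drawn product holds a ring of five atoms: O2, N5, C3, C7 and C9. In it, C9 is bonded to O2, C7, the methyl group and the methoxymethyl group, and both formal charges are gone.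

As drawn, from left to right, this step is a 1,3-dipolar cycloaddition of a nitrone to an alkene. In the calculation, the transition state of this step is endo, with methyl as the reference group, and has the carbonyl group on C3 s-trans to the reacting C3-N5 double bond.

Any number needs its terms stated. Energies are given in electronic energy at B3LYP-D3(BJ)/def2-SVP in the gas phase and a barrier is counted from the complex of the two partners, unless something else is named. Bond orders are Wiberg bond orders in the IAO basis.

Take C3 and C7, then O2 and C9: how far apart do they stand at a point on the climb? 26% of the way along the stretch of the path in which the bonds change, the electronic energy at B3LYP-D3(BJ)/def2-SVP in the gas phase lies 11.9 kcal/mol above the complex of the two partners; C3-C7 measures 2.44 Å (bond order 0.15), O2-C9 measures 2.33 Å (0.14).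

Where does the transition state lie? The transition state is reached at 49% of the stretch of the path in which the bonds change.

How far apart do C3 and C7 stand there, and O2 and C9? 49% of the way along the stretch of the path in which the bonds change, the electronic energy at B3LYP-D3(BJ)/def2-SVP in the gas phase lies 15.9 kcal/mol above the complex of the two partners; C3-C7 measures 2.16 Å (bond order 0.40), O2-C9 measures 2.12 Å (0.33).

How high is that saddle point, counted from the complex? The calculation gives a 15.9 kcal/mol barrier in electronic energy above the complex of the two partners at B3LYP-D3(BJ)/def2-SVP in the gas phase. Beside it stands an 18.6 kcal/mol barrier in electronic energy above the complex of the two partners at ωB97M-V/def2-TZVP//B3LYP-D3(BJ)/def2-SVP in the gas phase.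

And is this transition state early or late? Early or late is judged here by the bond orders: on average the two forming bonds have come 39% of their way at the transition state (early under 40%, late over 60%), which makes it early; the place on the way, in per cent of the stretch, is a second measure.

What do C3-C7 and O2-C9 measure once the energy stands under that of the complex? 99% of the way along the stretch of the path in which the bonds change, the electronic energy at B3LYP-D3(BJ)/def2-SVP in the gas phase lies 12.1 kcal/mol below the complex of the two partners; C3-C7 measures 1.59 Å (bond order 0.94), O2-C9 measures 1.59 Å (0.83).

From the point at 99% of that stretch the energy has 9.4 kcal/mol yet to fall to the minimum at the product end of the path. The step has a reaction energy that comes to -21.5 kcal/mol in electronic energy between the minima at the two ends of the path at B3LYP-D3(BJ)/def2-SVP in the gas phase.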